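`CO[C@@H:8]1[CH:1]=[CH:9][C@H:7]1[Si](C)(C)C`

The reactant is a four-membered carbon ring with two substituents on neighbouring saturated carbons. A methoxy group is bonded to C8 and a trimethylsilyl group to C7, and these two carbons are joined by C8-C7. C1 and C9, each bearing one hydrogen, share the ring's double bond; C1 is joined to C8, and C9 is joined to C7. With its labels, the step runs as `CO[C@@H:8]1[CH:1]=[CH:9][C@H:7]1[Si](C)(C)C>>CO/[CH:8]=[CH:1]/[CH:9]=[CH:7]/[Si](C)(C)C`. The step drawn here, read from left to right, is an electrocyclic ring opening of a cyclobutene.

In the drawing, C8-C7 breaks. C8-C1 rises to a double bond, C9-C7 also rises to a double bond, and C1-C9 drops to a single bond. The methoxy group and the trimethylsilyl group then stand at the two ends of an open chain of four carbons. How high is the barrier to this opening, and how far does that number differ from level to level? What does the reaction energy come to at each level?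

The saddle point and the minima on both sides were optimised at B3LYP-D3(BJ)/def2-SVP, the geometry's own level; each other level named below is a single point on those geometries. Here the level is B3LYP-D3(BJ)/def2-SVP in the gas phase, energies are told in electronic energy and a barrier is measured from the reactant at its lowest located minimum, save where something else is named. For the step as drawn, the calculation finds a 23.3 kcal/mol barrier above the reactant at its lowest located minimum, in electronic energy at B3LYP-D3(BJ)/def2-SVP in the gas phase. A single point on the same structures gives a 21.9 kcal/mol barrier above the reactant at its lowest located minimum, in electronic energy at B3LYP-D3(BJ)/def2-TZVP//B3LYP-D3(BJ)/def2-SVP in the gas phase. The next single point gives a 27.0 kcal/mol barrier above the reactant at its lowest located minimum, in electronic energy at M06-2X/6-311+G(d,p)//B3LYP-D3(BJ)/def2-SVP in the gas phase. The last one gives a 26.6 kcal/mol barrier above the reactant at its lowest located minimum, in electronic energy at M06-2X/def2-TZVP//B3LYP-D3(BJ)/def2-SVP in the gas phase.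

Now the energy of the whole opening, from the ring to the open chain. The geometry's own level gives a -19.4 kcal/mol reaction energy between the reactant and the product, each at its lowest located minimum, in electronic energy at B3LYP-D3(BJ)/def2-SVP in the gas phase. Taken in the same order, the first single point gives a -21.2 kcal/mol reaction energy between the reactant and the product, each at its lowest located minimum, in electronic energy at B3LYP-D3(BJ)/def2-TZVP//B3LYP-D3(BJ)/def2-SVP in the gas phase. The second gives a -15.4 kcal/mol reaction energy between the reactant and the product, each at its lowest located minimum, in electronic energy at M06-2X/6-311+G(d,p)//B3LYP-D3(BJ)/def2-SVP in the gas phase. The third gives a -16.9 kcal/mol reaction energy between the reactant and the product, each at its lowest located minimum, in electronic energy at M06-2X/def2-TZVP//B3LYP-D3(BJ)/def2-SVP in the gas phase.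

Now the shifts from the geometry's own level, in the same order. In electronic energy in the gas phase, the change from B3LYP-D3(BJ)/def2-SVP to B3LYP-D3(BJ)/def2-TZVP//B3LYP-D3(BJ)/def2-SVP lowers the barrier, counted from the reactant at its lowest located minimum, by 1.4 kcal/mol. For the next level, in electronic energy in the gas phase, the change from B3LYP-D3(BJ)/def2-SVP to M06-2X/6-311+G(d,p)//B3LYP-D3(BJ)/def2-SVP raises the barrier, counted from the reactant at its lowest located minimum, by 3.7 kcal/mol. For the last level, in electronic energy in the gas phase, the change from B3LYP-D3(BJ)/def2-SVP to M06-2X/def2-TZVP//B3LYP-D3(BJ)/def2-SVP raises the barrier, counted from the reactant at its lowest located minimum, by 3.3 kcal/mol.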